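How far have the four bonds that must change come when these two molecules reach their transition state?

The step as drawn is `COC[c:9]1nc[cH:2][n:1][n:6]1.CC(C)(F)[C:8]#[CH:4]>>COC[c:9]1nc[cH:2][cH:4][c:8]1C(C)(C)F.[N:1]#[N:6]`. As drawn, from left to right, this step is a Diels-Alder reaction of a triazine or pyridazine with an alkyne in which dinitrogen leaves in the same kinetic step. From the saddle point the path followed at this level leads down to the aromatic ring and dinitrogen and passes the bicyclic adduct's geometry without stopping at a minimum.

Partner A is `COC[c:9]1nc[cH:2][n:1][n:6]1`, which bears N1, C2, N6 and C9, and partner B is `[CH:4]#[C:8]C(C)(C)F`, which bears C4 and C8. Partner A is a six-membered ring with three nitrogen atoms. Reading round the ring, C9 carries the methoxymethyl group and is bonded to N6, N6 is bonded to N1, and N1 is bonded to C2, which carries a hydrogen. Partner B has a carbon-carbon triple bond between C4 and C8. C4 carries a hydrogen, and C8 carries a carbon with a fluorine and two methyl groups.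

Two new bonds have to form, C9-C8 and C2-C4, and two have to break, C9-N6 and N1-C2. N6 and N1 leave as dinitrogen, and the groups on C9 and C8 end up on neighbouring atoms of a new six-membered ring. Do the two new bonds come on at one pace? Do the two breaking bonds move with them?

The saddle point shows C9-C8 at 2.35 Å and C2-C4 at 2.06 Å and C9-N6 at 1.39 Å and N1-C2 at 1.38 Å at the transition state. To turn these lengths into progress, a measure of bonding is needed: the charges are IAO charges and the bond orders are of Wiberg's kind, in the IAO basis, at B3LYP-D3(BJ)/def2-SVP. In the calculation, the bond order of C2-C4 at the transition state, 0.40, is larger than that of C9-C8, 0.28, and the bond order of C9-N6 at the transition state, 1.23, and that of N1-C2, 1.24, are about the same.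

What of the pairs of atoms that stay joined? The optimised structure has a bond order of 1.61 for N6-N1 at the transition state and a bond order of 2.44 for C8-C4.

How far has each bond travelled? On the forming side, C9-C8 stands at 21% of its change in bond order, and C2-C4 stands at 28% of its change in bond order. On the breaking side, C9-N6 stands at 14% of its change in bond order, and N1-C2 stands at 17% of its change in bond order. On average the four forming and breaking bonds stand at 20% of their change in bond order, and this is an early transition state.

In what sequence do the bonds move along the path? Along the path C2-C4 changes before C9-N6, and along the path C9-C8 changes before N1-C2. Along the path N1-C2 and C9-N6 change together. The path runs in two stages through a single transition state, with no minimum between them.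

How high is this transition state? Unless something else is named, an energy here is an electronic energy at ωB97M-V/def2-TZVP on geometries from B3LYP-D3(BJ)/def2-SVP in the gas phase and a barrier is counted from the complex of the two partners. The calculation gives a barrier of 30.1 kcal/mol in electronic energy above the complex of the two partners at ωB97M-V/def2-TZVP//B3LYP-D3(BJ)/def2-SVP in the gas phase.

Which pairing of frontier orbitals lies closer in energy? Here the gap from the HOMO of partner A to the LUMO of partner B at B3LYP-D3(BJ)/def2-SVP, 7.1 eV, is larger than the gap from the HOMO of partner B to the LUMO of partner A at B3LYP-D3(BJ)/def2-SVP, 5.4 eV.

What does it cost to bend each partner into shape? The electronic distortion energy of partner B at B3LYP-D3(BJ)/def2-SVP in the gas phase, 16.4 kcal/mol, is smaller than that of partner A, 20.7 kcal/mol. Set against the attraction between the partners, the 20.7 kcal/mol of electronic energy to distort partner A, the 16.4 kcal/mol of electronic energy to distort partner B and the electronic interaction energy of -18.0 kcal/mol between them add up to the barrier of 19.1 kcal/mol in electronic energy above the separated molecules at B3LYP-D3(BJ)/def2-SVP in the gas phase.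

Where does the step end? Its two ends are separated by a reaction energy that comes to -95.7 kcal/mol in electronic energy between the minima at the two ends of the path at ωB97M-V/def2-TZVP//B3LYP-D3(BJ)/def2-SVP in the gas phase.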